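Which groups sit on the reacting atoms? The step is drawn as `N[C:1](N)([NH2:9])[C@H:6](N)[OH:5]>>N[C:1](N)([OH:5])[CH:6](N)[NH2:9]`. The reactant is a chain of two carbons bearing four amino groups and one hydroxyl group. C1 carries three of the amino groups, the one of N9 among them, and is bonded to C6. C6 carries the hydroxyl group of O5, the fourth amino group and one hydrogen, and it is a stereocentre as drawn. This step is classed by the bonds that change in it: a carbon-nitrogen bond forms, a carbon-oxygen bond forms, a carbon-nitrogen bond breaks and a carbon-oxygen bond breaks; the other members are steps that start from one molecule, taken from two public data sets and computed anew, that share this pattern. Of a structure only the changing bonds, and which of them have an atom in common, decide on membership; 10 non-hydrogen atoms is the largest member's size.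

Which bonds change between these atoms? C1-N9 breaks, and C6-O5 breaks in the same step. C6-N9 forms, and C1-O5 forms. Each of the two carbons gives up one group and takes up the one from its neighbour.

What shape do the reacting atoms take on the way? At the saddle point C1, N9, C6 and O5 form a ring of four atoms.

What does the product hold that is new? C1 now bears the hydroxyl group of O5 beside two amino groups. C6 now bears the amino group of N9 beside its own amino group and one hydrogen, and the drawing of the product marks no stereocentre there.

Counted from the minimum at the reactant end of the path: electronic energies, gas phase, geometries from B3LYP-D3(BJ)/def2-SVP throughout. 79.2 kcal/mol at B3LYP-D3(BJ)/def2-SVP, 82.0 kcal/mol at ωB97M-V/def2-TZVP: this step's barrier moves by +2.8 kcal/mol between the two. Of its class 107 steps are computed alike: for them that move has a median of +1.4 kcal/mol, and eight of ten lie between -1.9 kcal/mol and +6.9 kcal/mol: this step lies inside that span. A median move of +1.4 kcal/mol is less than the scatter around it: the allowance counts for more than the median; for a next step of this class computed alike, add the class's median to its barrier at B3LYP-D3(BJ)/def2-SVP and allow 5.5 kcal/mol either way for the barrier at ωB97M-V/def2-TZVP: of the steps counted, eight of ten or more bear that out. If nothing is added, this step's barrier at B3LYP-D3(BJ)/def2-SVP is 2.8 kcal/mol off the one at ωB97M-V/def2-TZVP; adding the median gives 80.6 kcal/mol and leaves 1.4 kcal/mol: within the allowance. The 107 steps counted include this step.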